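`c1ccc([C:3]#[N+:6][N-:1][C:2](c2ccoc2)=[O:8])cc1`

The bond to make is C3-O8, and none has to be broken outright: `c1ccc([C:3]#[N+:6][N-:1][C:2](c2ccoc2)=[O:8])cc1>>c1ccc(-[c:3]2[o:8][c:2](-c3ccoc3)[n:1][n:6]2)cc1`. The starting material is a single open-chain molecule, neutral overall but carrying two formal charges. Reading along the chain, C3 bears a phenyl ring and is triple-bonded to N6, which carries the plus charge. N6 is joined to N1, which carries the minus charge, and N1 is joined to the carbonyl carbon C2, whose oxygen is O8. C2 also bears a furan ring, attached through a ring carbon that does not touch the furan oxygen. There is no second partner to add and nothing leaves, so the whole change happens inside this one chain, with the carbonyl oxygen at one end linking up with the carbon at the other. At the old carbonyl, C2-O8 drops to a single bond and N1-C2 rises to a double bond. At the other end, C3-N6 drops to a double bond. What is new in the product is a five-membered ring of C3, O8, C2, N1 and N6, with O8 between the two carbons and the two nitrogens side by side, neither of them charged.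

We have computed 36 reactions of this reaction's class ourselves and counted them into a card (the numbers of one class's reactions, counted together); as drawn, each of them is a ring closure of an N-acyl nitrile imine to a 1,3,4-oxadiazole; all of them start from a nitrile imine with a carbon-bound group on the nitrile carbon and an acyl, methoxycarbonyl, dimethylcarbamoyl or (methylthio)carbonyl group on the end nitrogen. At ωB97M-V/def2-TZVP//B3LYP-D3(BJ)/def2-SVP in the gas phase, all energies are electronic; a barrier counts from the minimum at the reactant end of the path. On the card the middle eight tenths of the barriers run from 4.8 kcal/mol to 5.7 kcal/mol, around a median of 5.1 kcal/mol. Estimating each member by the median of all the others gives a mean absolute error of 0.4 kcal/mol, and 100% of the members come out within two kcal/mol. Without this reaction in the count the card's median, its estimate, is 5.1 kcal/mol. The calculation on this reaction itself puts the barrier at 5.0 kcal/mol. Against the card's middle eight tenths this barrier lies inside the span. The estimate missed by 0.1 kcal/mol, too high; that is smaller than the card's mean error of 0.4 kcal/mol. At the saddle point, C3-O8 measures 2.28 Å to 2.31 Å in eight of ten of the card's reactions, 2.30 Å by the card's estimate and 2.31 Å in the calculation.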